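Take the first structure as drawn, `[C-:4]1=[N+:2]=[CH:1][CH2:5][NH:6]1`, and ask what is in it. It is a five-membered ring made of C4, N2, C1, C5 and N6. C4 carries a formal negative charge and N2 a formal positive one. N2 is drawn with two double bonds, one to C4 and one to C1. C1 bears one hydrogen and C5 is a methylene group. N6 is an amine nitrogen with one hydrogen, bonded to both C5 and C4, and it closes the ring. With labels the drawing is `[C-:4]1=[N+:2]=[CH:1][CH2:5][NH:6]1`.

An atom keeps its label through the whole chain. Among like atoms of a molecule, which one carries a label on is our convention, no finding. From the first structure to the last, by the labels: C1-C4 and C5-N2 are there at the end and were not at the start; C5-N6 was there at the start and is not at the end.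

Three things are open. Which molecule stands between the two ends? How high is each barrier? And where does the last structure lie in energy against the first?

The first step comes now. In step 1 C5-N6 breaks. What molecule does that leave? Cut one bond of a single ring and an open chain is left. The product is `C=CN=C=N`, with labels `[C:4](=[NH:6])=[N:2][CH:1]=[CH2:5]`. In it N6 is an imine nitrogen at one terminus, doubly bonded to C4. C4 is doubly bonded to N2 as well, and N2 is singly bonded to C1. C1 and C5 make a terminal vinyl group. No formal charge is drawn. Set beside the reactant, N6-C4 rises to a double bond, C1-C5 rises to a double bond, and C1-N2 drops to a single bond. The bond between N2 and C4 is drawn double on both sides.

What does the opening cost? A drawing carries no energy, so the terms of the energies have to be laid down.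

At B3LYP-D3/TZVP in the gas phase, all energies are electronic energies, without zero-point or thermal corrections; a barrier counts from the molecule before its step, optimised on its own. The energies are the RGD1 data set's own, at B3LYP-D3/TZVP; the set tied each saddle point to its reaction by a trained classifier and reports no path followed from any of them at a DFT level; bond orders and charges are ours, at B3LYP-D3(BJ)/def2-SVP on its geometries. The data set lists step 1 in the opposite direction: there the side told here as the reactant is listed as the product, and the barrier told here is counted from the data set's own energies of the saddle point and of that side.

With that said, the calculation finds a barrier of 26.2 kcal/mol for step 1. How far is C5-N6 broken at that saddle point, where the reacting atoms form a ring of five atoms? The measure needs a word: the charges are IAO charges and the bond orders are of Wiberg's kind, in the IAO basis, at B3LYP-D3(BJ)/def2-SVP on the data set's geometries. The saddle point shows C5-N6 at 2.04 Å at the saddle point of step 1 and C5-N6 with a bond order of 0.46. And the bonds whose order changes in the drawings? There the computed values are N6-C4 with a bond order of 1.89, C1-C5 with a bond order of 1.34 and C1-N2 with a bond order of 1.52. The bond drawn double on both sides comes out as N2-C4 with a bond order of 1.38.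

Where does the open chain lie in energy? The answer is a reaction energy of -32.5 kcal/mol for step 1. Standing at this product, a sceptic asks what each exit costs: from the product of step 1 the way back is lower than the way on: 58.7 kcal/mol back over step 1's saddle point, 70.9 kcal/mol on over step 2's.

Now the second step, whose reactant is `[CH2:5]=[CH:1][N:2]=[C:4]=[NH:6]`. In step 2 C1-C4 and C5-N2 form. What do two new bonds among four neighbouring atoms make? C4, N2, C1 and C5 stand in a row in the open chain. A bond from C1 to C4 makes a three-membered ring of C4, N2 and C1. A bond from C5 to N2 makes a three-membered ring of N2, C1 and C5. The product is `[H]/N=C1/C2CN12`, with labels `[H]/[N:6]=[C:4]1\[N:2]2[CH2:5][CH:1]12`. It has two three-membered rings that share C1 and N2, and N6 stands outside the rings, doubly bonded to C4 and bearing its hydrogen. Beside the reactant, C1-C5 drops to a single bond and N2-C4 drops to a single bond.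

How high is the barrier to this double closure? The computed answer is a barrier of 70.9 kcal/mol for step 2. At this saddle point the reacting atoms form a ring of four atoms. How far has each new bond formed there? The geometry has lengths of 1.50 Å for C1-C4 and 2.17 Å for C5-N2 at the saddle point of step 2. In bond order it has C1-C4 with a bond order of 0.84 and C5-N2 with a bond order of 0.44. The other two changing bonds have C1-C5 with a bond order of 1.43 and N2-C4 with a bond order of 1.35. And the energy of the bicyclic product against the open chain? The calculation has a reaction energy of 46.5 kcal/mol for step 2. The way back out of the two small rings is a reverse barrier of 24.4 kcal/mol for step 2.

The last structure is reached, and the energies can be laid end to end. What that laying is worth has to be said beforehand.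

We have joined these steps, which the data set holds as separate entries: one entry's product is the next entry's reactant, and its energies in the two entries agree within 0.05 kcal/mol. The numbers do not say that a molecule would take this road.

How is a height on the common scale made? The product of step 1 lies 32.5 kcal/mol below the starting molecule; step 2's barrier is 70.9 kcal/mol; so its saddle point lies 38.4 kcal/mol above the starting molecule. Which point stands on top? The highest point of this chain is the saddle point of step 2, 38.4 kcal/mol above the starting molecule. Where is the last structure on that scale? This chain ends 14.0 kcal/mol above the starting molecule. And what can be said of the two steps side by side? Step 2 has the largest barrier, 70.9 kcal/mol, which is also the largest rise to any later saddle point: judged by electronic energy, it is the slowest step of this chain.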